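`C[C:8](C)=[N+:6]=[N-:3].COC(=O)O[CH:7]=[C:1](C)C`

One group is changed, and only one: the alkene carbon C7 carries a methoxycarbonyloxy group in `COC(=O)O[CH:7]=[C:1](C)C` and a cyanomethyl group in `C[C:1](C)=[CH:7]CC#N`. The methoxycarbonyloxy group is joined to C7 through oxygen, the cyanomethyl group through a methylene carbon. The partner in both cases is the same diazo compound, `C[C:8](C)=[N+:6]=[N-:3]`. Drawn out, the two reactions are `C[C:8](C)=[N+:6]=[N-:3].COC(=O)O[CH:7]=[C:1](C)C>>COC(=O)O[C@H:7]1[N:3]=[N:6][C:8](C)(C)[C:1]1(C)C` and `C[C:8](C)=[N+:6]=[N-:3].C[C:1](C)=[CH:7]CC#N>>C[C:8]1(C)[N:6]=[N:3][C@@H:7](CC#N)[C:1]1(C)C`.

Reading the drawings, C8 of the diazo compound, with its two methyl groups, bonds to C1 of the alkene. N3 at the other end of the diazo unit bonds to C7. A five-membered ring closes, made of C7, N3, N6, C8 and C1. C1-C7 drops to a single bond, and so does C8-N6. The changed group sits directly on C7, an atom that gains a bond; C1 with its two methyl groups is alike in both alkenes.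

A chemist about to run both reactions has a few questions. How high is the barrier with each group? Does the swap at C7 touch the new bond at that carbon, the new bond at the other alkene carbon, or both? What charge sits on C7 as the ring closes? Where does each reaction end?

Start with the barrier. Energies are given in electronic energy at ωB97M-V/def2-TZVP//B3LYP-D3(BJ)/def2-SVP in the gas phase and a barrier is counted from the separated molecules, unless something else is named. In the calculation, going from the cyanomethyl member to the methoxycarbonyloxy member raises the barrier in electronic energy above the separated molecules at ωB97M-V/def2-TZVP//B3LYP-D3(BJ)/def2-SVP in the gas phase by 3.1 kcal/mol, from 14.6 kcal/mol to 17.7 kcal/mol.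

Now the two transition states, one bond at a time. The charges are IAO charges and the bond orders are of Wiberg's kind, in the IAO basis, at B3LYP-D3(BJ)/def2-SVP. The changed group stands on C7. The bond to look at is N3-C7, and then C8-C1. How do these two stand against each other with each group? At the transition state of the methoxycarbonyloxy member, C8-C1 and N3-C7 are about equally far along. Likewise, at the transition state of the cyanomethyl member, C8-C1 and N3-C7 are about equally far along. And where on the path does the saddle point sit? The transition state is early in both members. Set side by side, the two members are about the same in the share of its change in bond order that C8-C1 has made, the share of its change in bond order that N3-C7 has made, the charge on C8, the charge on N3 and the charge on C1, all at the transition state.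

And the charge on C7, the carbon that carries the changed group? The charge on C7 at the transition state of the cyanomethyl member, -0.16 e, is more negative than that at the transition state of the methoxycarbonyloxy member, 0.01 e.

With the ring closed, the reaction energy in electronic energy between the separate, relaxed molecules of the two sides at ωB97M-V/def2-TZVP//B3LYP-D3(BJ)/def2-SVP in the gas phase for the methoxycarbonyloxy member, -40.1 kcal/mol, is higher than that for the cyanomethyl member, -41.6 kcal/mol.

For a second look at the two barriers, the barrier in electronic energy above the separated molecules at B3LYP-D3(BJ)/def2-SVP in the gas phase for the methoxycarbonyloxy member, 14.4 kcal/mol, is higher than that for the cyanomethyl member, 10.6 kcal/mol.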